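Let us begin with what the forecaster could see, and what it could not. The forecaster could see the structures, the bonds that change, the level and the medium. It could see no number of the calculation. You get the same view: `N#CC[N:3]=[N+:5]=[N-:6].C1COC(C[C:2]#[CH:8])O1>>N#CC[n:3]1[n:5][n:6][cH:8][c:2]1CC1OCCO1`.

The step drawn here, read from left to right, is a 1,3-dipolar cycloaddition of an azide to an alkyne.

Partner A is `N#CC[N:3]=[N+:5]=[N-:6]`, which bears N3, N5 and N6, and partner B is `[CH:8]#[C:2]CC1OCCO1`, which bears C2 and C8.

What can you read off the drawing? N3 carries a methylene that ends in a cyano group. C2 carries a methylene arm. That arm ends in a five-membered ring with two oxygens. C8 is the terminal alkyne carbon and keeps its hydrogen. Two bonds form, N3-C2 and N6-C8. The product holds a new five-membered ring of three nitrogens and two carbons.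

Now follow the forecaster. It reasoned that neither arm would be conjugated with the reacting pi systems. It expected the cyanomethyl arm to pull the azide's frontier orbitals down somewhat. It expected the arm on C2 to push the alkyne's orbitals up slightly. The forecaster judged that the orientation drawn here should cost a little extra, with the two substituted ends joined. From this it arrived at a figure for the barrier. What about the two new bonds? The forecaster mistook N6 for the more nucleophilic end of the azide, which is in fact the substituted nitrogen, N3. It assumed that C8 would be the more accessible end of the alkyne. It concluded that N6-C8 should be the shorter of the two forming bonds at the transition state. N3-C2 was thought to stay the longer one. The forecaster pictured a triple bond only partly bent. It concluded that the transition state should sit in the middle of the path.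

Turn to the calculation, and take the geometry. Where do the forming bonds stand at the saddle point? The optimised structure has N3-C2 at 2.32 Å at the transition state. The forecast of 2.35 Å for N3-C2 was 0.03 Å too long, which counts as a hit. For the bond at the terminal carbon, the same structure has N6-C8 at 2.07 Å. The forecast of 2.15 Å for N6-C8 was 0.08 Å too long, which counts as a hit. For scale, compare N3-C2 at 1.37 Å at the product end of the path and N6-C8 at 1.36 Å.

Bond orders come next, and the bond orders are of Wiberg's kind, in the IAO basis and the charges are IAO charges, at B3LYP-D3(BJ)/def2-SVP. The saddle point carries an N3-C2 bond order of 0.23 at the transition state and an N6-C8 bond order of 0.35. In the same structure you find a C2-C8 bond order of 2.52 and an N5-N6 bond order of 2.08. Along the path the bonds change in one stage. How far along that path does the saddle point stand? N3-C2 stands at 18% of its change in bond order at the transition state, and N6-C8 stands at 26% of its change in bond order. The two forming bonds have made 22% of their change in bond order on average. The blind forecast that the transition state would be central does not hold: the transition state is early.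

Which way does charge travel on the way there? Partner B has given up 0.09 e of charge at the transition state, and partner A has taken up 0.09 e of charge at the transition state. Beside that stand the frontier orbitals, and the gap from the HOMO of partner B to the LUMO of partner A at B3LYP-D3(BJ)/def2-SVP, 5.5 eV, is smaller than the gap from the HOMO of partner A to the LUMO of partner B at B3LYP-D3(BJ)/def2-SVP, 8.9 eV.

Now the energies, and the convention for them: unless something else is named, barriers are counted from the separated molecules and given in electronic energy, in the gas phase, at B3LYP-D3(BJ)/def2-TZVP//B3LYP-D3(BJ)/def2-SVP. What does it cost to bring both molecules into their saddle-point shapes? The electronic distortion energy of partner B at B3LYP-D3(BJ)/def2-SVP in the gas phase, 10.6 kcal/mol, is smaller than that of partner A, 18.7 kcal/mol. The interaction between the distorted pair enters as well, and the 18.7 kcal/mol of electronic energy to distort partner A, the 10.6 kcal/mol of electronic energy to distort partner B and the electronic interaction energy of -20.2 kcal/mol between them add up to the barrier of 9.1 kcal/mol in electronic energy above the separated molecules at B3LYP-D3(BJ)/def2-SVP in the gas phase. Across the whole step, the calculation has a reaction energy of -70.3 kcal/mol at B3LYP-D3(BJ)/def2-TZVP//B3LYP-D3(BJ)/def2-SVP in the gas phase, in electronic energy, between the separate, relaxed molecules of the two sides. How high, then, is the climb? The calculation arrives at a barrier of 14.3 kcal/mol at B3LYP-D3(BJ)/def2-TZVP//B3LYP-D3(BJ)/def2-SVP in the gas phase, in electronic energy, above the separated molecules. The blind forecast of 26.0 kcal/mol for the barrier in electronic energy above the separated molecules at B3LYP-D3(BJ)/def2-TZVP//B3LYP-D3(BJ)/def2-SVP in the gas phase was 11.7 kcal/mol too high.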